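`O=C1CC[N+:6](=[CH2:5])[N-:3]1.COC[C:7]#[CH:9]>>COC[C:7]1=[CH:9][CH2:5][N:6]2CCC(=O)[N:3]21`

`O=C1CC[N+:6](=[CH2:5])[N-:3]1.CO[C:7]#[CH:9]>>CO[C:7]1=[CH:9][CH2:5][N:6]2CCC(=O)[N:3]21`

Taken from left to right as drawn, each of the two reactions is a 1,3-dipolar cycloaddition of an azomethine imine to an alkyne.

The methoxymethyl member and the methoxy member share the same azomethine imine on the left-hand side: a five-membered ring with a carbonyl group, in which N3 carries the formal negative charge and N6 the formal positive charge, and N6 is double-bonded to the exocyclic methylene carbon C5. Beside it, on each left-hand side, stands a terminal alkyne, with C9 as the carbon bearing hydrogen and C7 as the substituted carbon. Each right-hand side holds one neutral molecule of two five-membered rings that share the N3-N6 bond. Two bonds form in both reactions, C5-C9 and N3-C7, and these close the new ring of N3, N6, C5, C9 and C7. C5-N6 drops to a single bond. C9-C7, a triple bond on the left-hand side, is a double bond on the right-hand side. The formal charges on N3 and N6 are gone, and every pair of atoms bonded on the left-hand side remains bonded on the right-hand side. The one group that changes stands on C7, an atom whose bonds change, on both sides of each reaction. In the methoxymethyl member it is attached through its methylene carbon, which separates the ether oxygen from C7. In the methoxy member its oxygen is bonded directly to C7.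

Reactants and products keep the structures optimised at B3LYP-D3(BJ)/def2-SVP, at whichever level their energy is computed; which member has the lower, that is the more negative, reaction energy is said only for differences above 1.0 kcal/mol; the reaction energies compared are electronic ones, for the gas phase; both reaction energies are defined alike: the difference between the separate, relaxed molecules of the two sides, with the left-hand side subtracted.

At B3LYP-D3(BJ)/def2-SVP the reaction energy of the methoxymethyl member is -63.4 kcal/mol and that of the methoxy member -67.7 kcal/mol, so that the methoxy member lies 4.3 kcal/mol lower.

The methoxymethyl member's reaction energy at B3LYP-D3(BJ)/def2-TZVP amounts to -53.1 kcal/mol, the methoxy member's to -58.1 kcal/mol; the methoxy member's reaction energy is the lower of the two, by 5.0 kcal/mol.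

The methoxy member's reaction energy less the methoxymethyl member's equals the energy of an exchange on paper, in which the methoxy member's reaction runs forwards and the methoxymethyl member's backwards.

The shifts from B3LYP-D3(BJ)/def2-SVP to B3LYP-D3(BJ)/def2-TZVP are +10.3 kcal/mol (the methoxymethyl member) and +9.6 kcal/mol (the methoxy member); that takes the difference from -4.3 kcal/mol to -5.0 kcal/mol: a change of 0.7 kcal/mol.

For this class the count runs over 263 pairs, which draw on 257 reactions: a reaction energy shifts by 9.1 kcal/mol in the median, a difference by 0.4 kcal/mol (sizes only); eight in ten differences change by 0.8 kcal/mol at most; of 197 pairs with a lower member at B3LYP-D3(BJ)/def2-SVP, that member is still the lower at B3LYP-D3(BJ)/def2-TZVP in 189, the other one in none, and the call is too close in 8; this pair was itself counted for the class.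

For one more pair from the class, carry the difference at B3LYP-D3(BJ)/def2-SVP over unchanged; eight times out of ten the difference at B3LYP-D3(BJ)/def2-TZVP lies within 0.8 kcal/mol of that; in 189 of the 197 ranked pairs the lower member stays the same; single reaction energies are shifted at least twice as much, 9.1 kcal/mol against 0.4 kcal/mol in the median; the 0.8 kcal/mol reflects how the differences scatter, not how accurate either level is.

This pair: a change of 0.7 kcal/mol in the difference, within the 0.8 kcal/mol that covers eight pairs in ten; the ranking is the same both times: the methoxy member lies lower at B3LYP-D3(BJ)/def2-SVP and at B3LYP-D3(BJ)/def2-TZVP.

How often such an estimate holds was counted on some computed cases of the class; for further cases it may hold less often.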